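`[Pd+:3](<-[OH:5][B-:6](O)(O)[c:2]1ccc(F)cc1)([c:1]1c(CC)[nH]c2nc(nc(N3CC[C@@H](N)C3)c12)Sc1cc2c(cc1)nc[nH]c2=O)<-[P:4](C)(C)C`

Next to Pd3 sit C1, a pyrrole carbon of a fused ring system with an ethyl group beside it, then P4, and O5, a hydroxyl oxygen of the boronate. The step looks like this: `[Pd+:3](<-[OH:5][B-:6](O)(O)[c:2]1ccc(F)cc1)([c:1]1c(CC)[nH]c2nc(nc(N3CC[C@@H](N)C3)c12)Sc1cc2c(cc1)nc[nH]c2=O)<-[P:4](C)(C)C>>[Pd:3](<-[OH:5][B:6](O)O)(<-[P:4](C)(C)C)([c:2]1ccc(F)cc1)[c:1]1c2c(nc(Sc3cc4c(nc[nH]c4=O)cc3)nc2N2CC[C@H](C2)N)[nH]c1CC`

What happens here is a transmetalation from boron to palladium. The phosphine is trimethylphosphine, bound through P4. Both energies and geometries are those of a neural network potential named OrbMol v2. B6 holds O5, a pair of hydroxyl groups and a fluorophenyl ring, and that ring is the group that travels. Pd3-C2 forms and C2-B6 breaks. In the end form, boric acid stays on the metal through O5. Further out, the pyrimidine ring carries an aminopyrrolidine and a sulfur link to a quinazolinone, and neither group takes part in the bond changes. Only this step of the coupling was computed, starting from the bound boronate. At the start C2 is bound to B6 and already reaches the fourth site on Pd3.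

The drawing leaves several things open. How far does C2 sit from the metal at each point? How far has C2-B6 stretched at the saddle? Which groups face each other around Pd3? What happens to the geometry at boron? What does the step cost?

First, the travelling carbon. Pd3-C2 is 2.38 Å in the starting form, 2.16 Å at the top of the barrier and 2.04 Å in the final form. The angle Pd3-C2-B6 is 82° in the starting form and 76° at the top of the barrier. Now the bond it leaves. C2-B6 goes from 1.65 Å in the starting form to 2.03 Å at the top of the barrier. Next, the arrangement around the metal. Around Pd3, C2 faces P4 and O5 faces C1 at the top of the barrier. At the top of the barrier the angle P4-Pd3-C2 is 177°, in the final form 177°. The other two contacts read like this. At the top of the barrier Pd3-C1 reads 2.00 Å; it is 1.99 Å in the starting form and 1.98 Å in the final form. Pd3-O5 is 2.12 Å in the starting form and 2.15 Å at the top of the barrier. Boron comes next. At the top of the barrier the sum of the three oxygen-boron-oxygen angles at B6 comes to 343°; it is 330° in the starting form and 360° in the final form.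

On to the energies. The zero is the first minimum, in gas-phase electronic energy. The step takes a climb of 10.7 kcal/mol to the saddle point. The barrier is that of a single initial conformer. The end lies 4.6 kcal/mol below the start, and the profile also holds a barrier of 15.3 kcal/mol for the way back. The potential approximates ωB97M-V in def2-TZVPD.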